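`c1coc([C:3](=[O:5])[CH2:9][SiH3:2])c1`

As drawn, the carbonyl carbon C3 carries a furan ring on one side and the methylene carbon C9 on the other, and C3 is double-bonded to O5. C9 bears the silyl group through Si2, whose three remaining substituents are hydrogens. The step under discussion is `c1coc([C:3](=[O:5])[CH2:9][SiH3:2])c1>>c1coc([C:3]([O:5][SiH3:2])=[CH2:9])c1`. As drawn, from left to right, this step is a 1,3-shift of a silyl group from carbon to oxygen. Reading the two sides, Si2-O5 forms and Si2-C9 breaks, C3-O5 drops to a single bond, and C9-C3 rises to a double bond. The furan ring is drawn alike on both sides.

The forecaster reasoned that silicon would accept extra coordination readily and could hold partial bonds to C9 and O5 at once. From the structures one would then expect a path in one stage, with no discrete intermediate between the two ends. The forecaster argued that the lone pair on O5 would attack silicon first and that silicon would let go of C9 only then. It concluded that Si2-O5 would change before Si2-C9. With both partial bonds present, the transition state should be central. The forecaster thought the geometric constraint on the approach of O5 would set the height of the barrier, and it inferred a figure from that.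

Turning to the calculation, unless something else is named, an energy here is an electronic energy at B3LYP-D3(BJ)/def2-SVP in the gas phase and a barrier is counted from the minimum at the reactant end of the path. Charges are IAO charges and bond orders are Wiberg bond orders in the IAO basis. On the computed path the atoms to watch are Si2, O5 and C9, and at 2% of the stretch of the path in which the bonds change, the electronic energy at B3LYP-D3(BJ)/def2-SVP in the gas phase is 7.3 kcal/mol above the minimum at the reactant end of the path, with Si2-O5 at 2.54 Å (bond order 0.07), Si2-C9 at 1.93 Å (0.86).

Where does the transition state lie? The transition state is reached at 62% of the stretch of the path in which the bonds change. As to its character, the blind forecast that the transition state would be central holds: at the transition state the two forming and breaking bonds stand, on average, at 55% of their change in bond order; under 40% counts as early and over 60% as late, so it is central; the per cent of the stretch measures something else, the place on the way.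

Do Si2-O5 and Si2-C9 change together or one after the other? Si2-O5 has made half of its change by 58% of the stretch of the path in which the bonds change, and Si2-C9 has made half of its change by 60% of that stretch. The blind forecast that Si2-O5 would change before Si2-C9 along the path stays open: the calculation does not settle it.

How high is the climb to that transition state? The climb comes out as a barrier of 26.8 kcal/mol above the minimum at the reactant end of the path, in electronic energy at ωB97M-V/def2-TZVP//B3LYP-D3(BJ)/def2-SVP in the gas phase. The path's own barrier is a barrier of 30.6 kcal/mol above the minimum at the reactant end of the path, in electronic energy at B3LYP-D3(BJ)/def2-SVP in the gas phase. The blind forecast of 28.0 kcal/mol for the barrier in electronic energy above the minimum at the reactant end of the path at B3LYP-D3(BJ)/def2-SVP in the gas phase was 2.6 kcal/mol too low.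

For Si2-O5 and Si2-C9 the stretch continues, and at 75% of the stretch of the path in which the bonds change, the electronic energy at B3LYP-D3(BJ)/def2-SVP in the gas phase is 26.7 kcal/mol above the minimum at the reactant end of the path, with Si2-O5 at 1.84 Å (bond order 0.60), Si2-C9 at 2.38 Å (0.22). The point at 75% of that stretch is not the path's end: its energy stands 31.2 kcal/mol above the minimum at the product end of the path. The calculation gives a reaction energy of -4.5 kcal/mol between the minima at the two ends of the path, in electronic energy at B3LYP-D3(BJ)/def2-SVP in the gas phase.

In how many stages does the path run? The blind forecast that the path would run in one stage holds: the path runs in one stage.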